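`C/[N+:8]([O-:2])=[CH:7]/C1CC1.C/[CH:5]=[CH:9]/C=O`

Which of all these numbers is "the barrier" of this step?

Two bonds have to be made, C7-C5 and O2-C9, in this step: `C/[N+:8]([O-:2])=[CH:7]/C1CC1.C/[CH:5]=[CH:9]/C=O>>C[N:8]1[O:2][C@@H:9](C=O)[C@H:5](C)[C@@H:7]1C1CC1`. Read it from the left. C7 carries a three-membered carbon ring and is double-bonded to N8, which bears a formal positive charge, a methyl group and O2 with its formal negative charge. In the other molecule, C5 carries a methyl group, C9 carries the formyl group, and a double bond joins the two. C7-N8 drops to a single bond, and C5-C9 drops to a single bond. N8, O2, C9, C5 and C7 make up the ring of the product, five atoms in all. As drawn, from left to right, this step is a 1,3-dipolar cycloaddition of a nitrone to an alkene.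

The saddle point between the two ends is endo, with the formyl group s-cis to the C5-C9 double bond. How high does it stand? Counted from what, and in which kind of energy? Does the answer stay one number when those choices change?

What follows is electronic energy at ωB97M-V/def2-TZVP on geometries from B3LYP-D3(BJ)/def2-SVP in the gas phase, with each barrier counted from the separated molecules, wherever nothing else is named. On that convention the step carries a barrier that comes to 13.9 kcal/mol in electronic energy above the separated molecules at ωB97M-V/def2-TZVP//B3LYP-D3(BJ)/def2-SVP in the gas phase. This bare electronic figure is the place to begin.

The next term concerns vibration. Zero-point energy is the vibrational energy that a molecule keeps even in its lowest vibrational state. With it the step carries a barrier that comes to 15.8 kcal/mol in electronic energy with zero-point energy above the separated molecules at ωB97M-V/def2-TZVP//B3LYP-D3(BJ)/def2-SVP in the gas phase. Enthalpy is the next kind of energy on the way, and it gives a barrier that comes to 14.9 kcal/mol in enthalpy above the separated molecules at ωB97M-V/def2-TZVP//B3LYP-D3(BJ)/def2-SVP in the gas phase. Free energy comes after that, and the step now has a barrier that comes to 29.5 kcal/mol in free energy (harmonic, 1 atm) above the separated molecules at ωB97M-V/def2-TZVP//B3LYP-D3(BJ)/def2-SVP in the gas phase. With the low modes handled after Grimme, the step has a barrier that comes to 29.7 kcal/mol in free energy (low modes after Grimme, 1 atm) above the separated molecules at ωB97M-V/def2-TZVP//B3LYP-D3(BJ)/def2-SVP in the gas phase. What remains is the standard state. Harmonic free energy at the other standard state yields a barrier that comes to 27.6 kcal/mol in free energy (harmonic, 1 M) above the separated molecules at ωB97M-V/def2-TZVP//B3LYP-D3(BJ)/def2-SVP in the gas phase. The low-mode treatment there yields a barrier that comes to 27.8 kcal/mol in free energy (low modes after Grimme, 1 M) above the separated molecules at ωB97M-V/def2-TZVP//B3LYP-D3(BJ)/def2-SVP in the gas phase.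

Now for the zero itself. Up to here the count has begun at the separated molecules. At the reactant end of the path, though, the two partners lie in a complex, and that minimum is a starting point of its own. Counted from there, the step has a barrier that comes to 20.5 kcal/mol in electronic energy above the complex of the two partners at ωB97M-V/def2-TZVP//B3LYP-D3(BJ)/def2-SVP in the gas phase. That zero serves for free energy too, where the step has a barrier that comes to 23.7 kcal/mol in free energy (harmonic, 1 M) above the complex of the two partners at ωB97M-V/def2-TZVP//B3LYP-D3(BJ)/def2-SVP in the gas phase.

How far apart do the two zeros lie? Counted from the complex of the two partners the barrier in electronic energy at B3LYP-D3(BJ)/def2-SVP in the gas phase is 9.7 kcal/mol higher than counted from the separated molecules. The depth of the complex is no sharp number here: in a double-zeta basis close partners borrow each other's basis functions, and that lowers both the complex and the transition state by a few kcal/mol against the separated molecules.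

Where does the step lead? The path has a reaction energy of -11.9 kcal/mol in electronic energy between the minima at the two ends of the path at B3LYP-D3(BJ)/def2-SVP in the gas phase. The step has a reaction energy of -20.2 kcal/mol in electronic energy between the minima at the two ends of the path at ωB97M-V/def2-TZVP//B3LYP-D3(BJ)/def2-SVP in the gas phase.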